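Question: when `O=[C:9]=[CH:2]Cl` adds to `[O:7]=[CH:8]c1cccs1` to close a four-membered lactone, what barrier does each of the two stereoisomeric products have, and which has the lower one?

In the first reactant, C2 carries the chlorine and one hydrogen, and it is doubly bonded to C9, which also bears a doubly bonded oxygen. In the second reactant, C8 carries the thiophene ring and one hydrogen, and it is doubly bonded to O7. Two bonds form: C2-C8 and C9-O7. Meanwhile C2-C9 and C8-O7 each drop to a single bond. The ring that closes therefore holds C2, C8, O7 and C9.

Both paths make and change the same bonds, and they differ in relative stereochemistry alone. One is `O=[C:9]=[CH:2]Cl.c1csc([CH:8]=[O:7])c1>>O=[C:9]1[C@@H:2](Cl)[C@H:8](c2cccs2)[O:7]1`, leading to the trans lactone `O=C1O[C@@H](c2cccs2)[C@@H]1Cl`. The other is `O=[C:9]=[CH:2]Cl.c1csc([CH:8]=[O:7])c1>>O=[C:9]1[C@H:2](Cl)[C@H:8](c2cccs2)[O:7]1`, leading to the cis lactone `O=[C:9]1[O:7][C@@H:8](c2cccs2)[C@H:2]1Cl`. In the cis lactone the chlorine on C2 and the thiophene ring on C8 stand on the same side of the ring, and in the trans lactone they stand on opposite sides.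

From the structures alone, the forecaster pictured the aldehyde approaching with its thiophene ring able to lie over the ketene carbons. It reasoned that this arrangement would bring some stabilization and would lead to the cis lactone. The forecaster thought that the trans approach would give up this gain. It judged that the chlorine would be too compact for its contact with the thiophene ring to cost much. The forecaster expected that the cis lactone path would have the lower barrier and that a definite gap would separate the two paths.

Before any figure, note that unless something else is named, an energy here is an electronic energy at ωB97M-V/def2-TZVP on geometries from B3LYP-D3(BJ)/def2-SVP in the gas phase, and a barrier is counted from the separated molecules. On the order of the two barriers, the blind forecast that the cis lactone path would have the lower barrier does not hold: the barrier in electronic energy above the separated molecules at ωB97M-V/def2-TZVP//B3LYP-D3(BJ)/def2-SVP in the gas phase on the trans lactone path, 15.4 kcal/mol, is lower than that on the cis lactone path, 19.0 kcal/mol. The trans lactone path is favoured over the cis lactone path, of the paths computed.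

Now the size of the gap. In the calculation, the barrier in electronic energy above the separated molecules at ωB97M-V/def2-TZVP//B3LYP-D3(BJ)/def2-SVP in the gas phase of the trans lactone path lies 3.6 kcal/mol below that of the cis lactone path. The blind forecast of 1.5 kcal/mol for the gap by which the cis lactone path would lie below the other, both barriers taken in electronic energy above the separated molecules at ωB97M-V/def2-TZVP//B3LYP-D3(BJ)/def2-SVP in the gas phase, came out 5.1 kcal/mol too large.

What do the two transition states look like? Bond orders are Wiberg bond orders in the IAO basis, at B3LYP-D3(BJ)/def2-SVP. One optimised structure has lengths of 2.62 Å for C2-C8 and 1.62 Å for C9-O7 at the transition state of the trans lactone path, and the other has lengths of 2.58 Å for C2-C8 and 1.63 Å for C9-O7 at the transition state of the cis lactone path.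

Next comes the progress of the two forming bonds within each structure. At the transition state of the trans lactone path, C2-C8 is less advanced than C9-O7, and C9-O7 is further along than C2-C8 at the transition state of the cis lactone path.

Set side by side, C2-C8 at the transition state of the cis lactone path, 2.58 Å, is shorter than that bond at the transition state of the trans lactone path, 2.62 Å. For the remaining measures of progress, the two paths are about the same in the C9-O7 distance, the mean share of their change in bond order that the two forming bonds have made and the synchronicity, all at the transition state. As to position along the path, the transition state is early in both paths.

The two products remain to be compared. Here the reaction energy in electronic energy between the separate, relaxed molecules of the two sides at ωB97M-V/def2-TZVP//B3LYP-D3(BJ)/def2-SVP in the gas phase on the cis lactone path, -32.5 kcal/mol, and that on the trans lactone path, -33.3 kcal/mol, are about the same.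

Finally, the barrier in electronic energy above the separated molecules at B3LYP-D3(BJ)/def2-SVP in the gas phase on the trans lactone path, 8.5 kcal/mol, is lower than that on the cis lactone path, 11.4 kcal/mol.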